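In `[CH2:7]=[C:2]1CC[C:3]1=[CH2:1]` two methylene ends, C1 and C7, stand on the neighbouring carbons C3 and C2 of a four-membered ring. The partner `[CH2:9]=[CH:6]C(=O)OC` has a methylene end, C9, and a carbon C6 that bears the ester group. In the step, C7-C9 forms and C1-C6 forms. C7-C2, C3-C1 and C9-C6 each drop to a single bond, while C2-C3 rises to a double bond. The product `COC(=O)[C@@H:6]1[CH2:9][CH2:7][C:2]2=[C:3](CC2)[CH2:1]1` thus holds a new six-membered ring joined to the old four-membered one along C2-C3. At the transition state the reacting atoms form a ring of six atoms, in the exo shape, with the ester carbonyl group s-cis to the C9-C6 double bond.

The forecaster reasoned that the small ring locks the four-carbon unit in the arrangement needed for ring closure, so that no conformational price would have to be paid. It reasoned that the small ring lifts the energy of the starting material and that part of this should be given back in the product. The forecaster thought that the ester group draws electron density from the acrylate double bond and should bring the barrier down against a plain alkene. A strongly negative reaction energy was expected, because the forecaster pictured two pi bonds turning into two sigma bonds.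

One convention applies to the energies: barriers are counted from the separated molecules; unless something else is named they are given in electronic energy, in the gas phase, at ωB97M-V/def2-TZVP//B3LYP-D3(BJ)/def2-SVP. For this saddle point the calculation gives a barrier of 17.4 kcal/mol in electronic energy above the separated molecules at ωB97M-V/def2-TZVP//B3LYP-D3(BJ)/def2-SVP in the gas phase. The blind forecast of 14.0 kcal/mol for the barrier in electronic energy above the separated molecules at ωB97M-V/def2-TZVP//B3LYP-D3(BJ)/def2-SVP in the gas phase was 3.4 kcal/mol too low. The product side lies at a reaction energy of -44.8 kcal/mol in electronic energy between the separate, relaxed molecules of the two sides at ωB97M-V/def2-TZVP//B3LYP-D3(BJ)/def2-SVP in the gas phase. On the energy of the whole step, the blind forecast of -48.0 kcal/mol for the reaction energy in electronic energy between the separate, relaxed molecules of the two sides at ωB97M-V/def2-TZVP//B3LYP-D3(BJ)/def2-SVP in the gas phase was 3.2 kcal/mol too low.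

The first thing that can be varied is the starting point of the count. The two partners form a complex on the way to the saddle point, and from there the climb comes out as a barrier of 21.9 kcal/mol in electronic energy above the complex of the two partners at ωB97M-V/def2-TZVP//B3LYP-D3(BJ)/def2-SVP in the gas phase. At the level of the geometries, counted from the complex of the two partners the barrier in electronic energy at B3LYP-D3(BJ)/def2-SVP in the gas phase is 6.2 kcal/mol higher than counted from the separated molecules. Keep basis-set superposition in mind: with a double-zeta basis, partners that sit close use each other's basis functions, so the complex and the saddle point both come out a few kcal/mol too low relative to the separated molecules.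

The second is the level of theory, and on the geometries optimised at B3LYP-D3(BJ)/def2-SVP, the saddle point's and those of the minima on both sides, the barrier in electronic energy above the separated molecules in the gas phase comes to 10.4 kcal/mol at B3LYP-D3(BJ)/def2-SVP, 14.0 kcal/mol at B3LYP-D3(BJ)/def2-TZVP, 12.7 kcal/mol at M06-2X/6-31G(d), 16.5 kcal/mol at ωB97X-D/6-311+G(d,p) and 17.4 kcal/mol at ωB97M-V/def2-TZVP. Against the geometry's own level, going from B3LYP-D3(BJ)/def2-SVP to B3LYP-D3(BJ)/def2-TZVP//B3LYP-D3(BJ)/def2-SVP, in electronic energy in the gas phase, raises the barrier, counted from the separated molecules, by 3.5 kcal/mol. With another functional, going from B3LYP-D3(BJ)/def2-SVP to M06-2X/6-31G(d)//B3LYP-D3(BJ)/def2-SVP, in electronic energy in the gas phase, raises the barrier, counted from the separated molecules, by 2.3 kcal/mol. Likewise, going from B3LYP-D3(BJ)/def2-SVP to ωB97X-D/6-311+G(d,p)//B3LYP-D3(BJ)/def2-SVP, in electronic energy in the gas phase, raises the barrier, counted from the separated molecules, by 6.1 kcal/mol.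

The medium comes last. For acetonitrile, going from the gas phase to the SMD (solvation model based on density) continuum model of acetonitrile at B3LYP-D3(BJ)/def2-SVP, in electronic energy, moves the barrier, counted from the separated molecules, by 0.0 kcal/mol, which counts as about the same. For toluene, going from the gas phase to the SMD (solvation model based on density) continuum model of toluene at B3LYP-D3(BJ)/def2-SVP, in electronic energy, moves the barrier, counted from the separated molecules, by 0.1 kcal/mol, which counts as about the same.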